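`C[C@@H:7](C#N)[O:1][CH3:9]`

Let us draw the ring on the board before anything else. Five atoms make it up: H7, C7, O1, C9 and H9. C7 carries H7, a methyl group and the cyano group, and it is joined through O1 to C9, the methyl carbon of the ether, which carries H9. The starting molecule is `C[C@@H:7](C#N)[O:1][CH3:9]`, and the whole change we want to follow is `C[C@@H:7](C#N)[O:1][CH3:9]>>C[C:7](=C=[N-])[O+:1]=[CH2:9].[H][H]`.

What must happen can be read off the drawing. C7-H7 breaks. C9-H9 breaks. H9-H7 forms, and the two hydrogens leave as `[H][H]`. What stays on the board is `[CH2:9]=[O+:1][C:7](C)=C=[N-]`, in which C9-O1 and the bond from C7 to the cyano carbon each rise to a double bond, the carbon-nitrogen triple bond drops to a double bond, oxygen bears a formal positive charge and the nitrogen a formal negative one.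

So we have our questions. Do the three bonds to hydrogen change in one go, or in separate episodes? Where on the path does the transition state lie? How high is it?

A word on our yardstick: bond orders are Wiberg bond orders in the IAO basis. And for the energies, the level is B3LYP-D3(BJ)/def2-SVP in the gas phase and the energies are given in electronic energy, unless something else is named; a barrier is counted from the minimum at the reactant end of the path.

We start on the reactant side of the path and look at the two hydrogens and the carbons that hold them. The calculation gives us a point there: 23% into the stretch of the path in which the bonds change, the electronic energy at B3LYP-D3(BJ)/def2-SVP in the gas phase stands at 57.1 kcal/mol above the minimum at the reactant end of the path; H9-H7 is 1.21 Å long (bond order 0.22), C7-H7 is 1.51 Å long (0.62), C9-H9 is 1.38 Å long (0.73).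

Now the question of episodes. According to the calculation, along the path the bonds change in one stage. For each of the three bonds we can ask where its midpoint falls. The calculation places them like this: C7-H7 reaches half of its change at 34% of the stretch of the path in which the bonds change, C9-H9 reaches half of its change at 38% of that stretch, and H9-H7 reaches half of its change at 40% of that stretch.

Next we look for the top. In the calculation, the transition state lies at 59% of that stretch, and judged by how far the bond changes have come, the transition state is late. How do the two carbon-hydrogen bonds stand against each other there? By the calculated bond orders, C7-H7 and C9-H9 are about equally far along at the transition state. And the departing pair of hydrogens against the methyl side? Here C9-H9 and H9-H7 are about equally far along at the transition state.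

We walk on past the top and look again at the same three distances, now with an eye on whether the two hydrogens already look like a molecule of their own. The calculation has a point on that side: 74% into the stretch of the path in which the bonds change, the electronic energy at B3LYP-D3(BJ)/def2-SVP in the gas phase stands at 73.3 kcal/mol above the minimum at the reactant end of the path; H9-H7 is 0.80 Å long (bond order 0.84), C7-H7 is 2.05 Å long (0.11), C9-H9 is 1.96 Å long (0.14).

That leaves the height. For the path we have just walked, the calculation gives a 74.1 kcal/mol barrier in electronic energy above the minimum at the reactant end of the path at B3LYP-D3(BJ)/def2-SVP in the gas phase. On the same geometries, the second calculation gives an 84.3 kcal/mol barrier in electronic energy above the minimum at the reactant end of the path at ωB97M-V/def2-TZVP//B3LYP-D3(BJ)/def2-SVP in the gas phase.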